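The question is how high the barrier of the step `COC(=O)[C:5]([C:2](C(OC)OC)=[CH2:3])=[N+:6]=[N-:7]>>COC(=O)[C:5]1=[C:2](C(OC)OC)[CH2:3][N:7]=[N:6]1` stands and what its transition state looks like. The forecaster could see the structures, the bonds that change, the level, the medium and the question; it could see no number of the calculation.

The structures can be read directly. In `[CH2:3]=[C:2]([C:5](=[N+:6]=[N-:7])C(=O)OC)C(OC)OC`, C5 carries the ester group and the diazo group, whose terminal nitrogen is N7. C5 is bonded to C2, which bears the dimethoxymethyl group and is double-bonded to the methylene end C3. The product `COC(=O)[C:5]1=[C:2](C(OC)OC)[CH2:3][N:7]=[N:6]1` has a five-membered ring. The one new bond as drawn is C3-N7. C2-C5 rises to a double bond, and C3-C2 and C5-N6 drop to single bonds. As drawn, from left to right, this step is a 1,5-electrocyclisation of a vinyldiazo compound to a 3H-pyrazole.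

The forecaster reasoned that this step was thermally allowed and that the reorganisation of its electrons would not be very costly in itself. It reasoned that the ester group on C5 would pull electron density from the diazo carbon and would leave N7 less nucleophilic. It expected this to raise the barrier. The forecaster judged that the dimethoxymethyl group on C2 would be mostly a spectator. It expected a further cost from bringing the alkene into the arrangement needed for bonding C3 to N7, counted from the lowest reactant minimum. The forecaster concluded with one figure for the barrier from these items. It expected the new bond C3-N7 to be still long at the transition state. It thought the alternation of bonds along the chain would be partly inverted there. It also thought the ends of the chain would have to bend together substantially, and it expected a central transition state.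

Unless something else is named, an energy here is an electronic energy at B3LYP-D3(BJ)/def2-TZVP on geometries from B3LYP-D3(BJ)/def2-SVP in the gas phase, and a barrier is counted from the reactant at its lowest located minimum. For the climb from the reactant, the calculation gives a barrier of 30.2 kcal/mol in electronic energy above the reactant at its lowest located minimum at B3LYP-D3(BJ)/def2-TZVP//B3LYP-D3(BJ)/def2-SVP in the gas phase. The blind forecast of 18.0 kcal/mol for the barrier in electronic energy above the reactant at its lowest located minimum at B3LYP-D3(BJ)/def2-TZVP//B3LYP-D3(BJ)/def2-SVP in the gas phase was 12.2 kcal/mol too low. The two sides of the step are separated by a -1.7 kcal/mol reaction energy in electronic energy between the separate, relaxed molecules of the two sides at B3LYP-D3(BJ)/def2-TZVP//B3LYP-D3(BJ)/def2-SVP in the gas phase.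

Next comes the geometry of the saddle point, where the optimised structure has C3-N7 measuring 2.13 Å at the transition state. The forecast of 2.15 Å for C3-N7 was 0.02 Å too long, which counts as a hit. The closed ring has C3-N7 measuring 1.46 Å at the product end of the path.

How far have the bonds come at the saddle point? The bond orders are of Wiberg's kind, in the IAO basis and the charges are IAO charges, at B3LYP-D3(BJ)/def2-SVP. The computed structure there has C3-N7 with a bond order of 0.46 at the transition state, C2-C5 with a bond order of 1.35 and C3-C2 with a bond order of 1.43, along with N6-N7 with a bond order of 2.11. C3-N7 stands at 43% of its change in bond order. Along the path the bonds change in one stage. The blind forecast that the transition state would be central holds: the transition state is central.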